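Student: Here is a step I met, `C[C@H:8]1[O:2][CH:4]=[C:5]1c1cccnc1>>C/[CH:8]=[C:5](/c1cccnc1)[CH:4]=[O:2]`: how high is its barrier, and how far does that barrier differ from one setting of the calculation to another?

Tutor: Begin with the groups as drawn. C8 carries a methyl group and one hydrogen, and it is a stereocentre. C5 carries the pyridine ring, joined through a ring carbon one atom removed from the ring nitrogen. C4 carries one hydrogen. O2 carries no group of its own and stands between C8 and C4. C5 is bonded to C8 on one side and double-bonded to C4 on the other.

Now take the whole shape of the reactant. It holds a four-membered ring of three carbons and one oxygen, with one carbon-carbon double bond inside the ring.

Read the right-hand side next. The ring is gone, and an open chain stands in its place. C8 still has its methyl group and its hydrogen, C5 still has the pyridine ring, and C4 still has its hydrogen. C4 and O2 now make up an aldehyde group on C5. C8 is a doubly bonded carbon here, and it is a stereocentre no longer. One molecule goes in, one molecule comes out, and each atom is accounted for on both sides.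

What must change, then? O2-C8 breaks. O2-C4 rises to a double bond. C5-C8 rises to a double bond. C4-C5 drops to a single bond. Every one of the four bonds in the ring changes in this step. Between these two structures lies one saddle point, and your question is about the height of that pass.

Each number in a solvent rests on single points at the gas-phase geometries, in electronic energy at B3LYP-D3(BJ)/def2-SVP, and is set against the gas phase; the barrier is counted from the minimum at the reactant end of the path; up to 0.5 kcal/mol counts as about the same. For this opening of the ring the calculation finds a barrier of 27.9 kcal/mol in the gas phase. The conductor-like model lowers the barrier by 1.6 kcal/mol in acetonitrile and lowers it by 0.9 kcal/mol in toluene. SMD lowers the barrier by 1.6 kcal/mol in acetonitrile and lowers it by 0.8 kcal/mol in toluene. For each solvent the two continuum models, the conductor-like one and SMD, give barriers within 0.5 kcal/mol of each other. By charge is meant the IAO charge. The labelled atoms are the ring atoms of the reactant as drawn, C8, O2, C4 and C5: O2-C8 breaks, O2-C4 rises to a double bond, C5-C8 rises to a double bond, and C4-C5 drops to a single bond. At the transition state the labelled atoms bear 0.20 e more charge, signs aside, than at the reactant end of the path. Of every 100 steps computed alike whose labelled atoms bear over 0.10 e more charge, signs aside, at the transition state, acetonitrile in the conductor-like model lowers the barrier in 64, leaves it about the same in 21 and raises it in 15: this step is one of the 64 with the lower barrier; in SMD acetonitrile lowers this step's barrier.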